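`N[C:6](N)=[N:5][C:8](=O)[CH2:4]O`

Two amino groups sit on C6, a carbonyl oxygen on C8 and a hydroxyl group on C4 in the step `N[C:6](N)=[N:5][C:8](=O)[CH2:4]O>>N[C:6](N)([N:5]=[C:8]=O)[CH2:4]O`. The steps of its class are taken from two public data sets and computed anew: those in which the same pattern of bonds between the same elements forms, breaks and changes in order. The reactant is an acylguanidine. C6 is the carbon of the guanidine unit, joined to both amino nitrogens and by a double bond to N5. N5 bears no hydrogen as drawn and is joined by a single bond to C8. C8 is the carbonyl carbon, and its remaining neighbour is C4, a methylene carbon that carries the hydroxyl group. The reacting atoms thus form an open chain in the reactant, running C4, C8, N5, C6, and the two carbons at its ends are the ones that become bonded. The step is a shift of the hydroxymethyl group from C8 to C6, across N5. The C4-C8 bond breaks and the new C4-C6 bond forms in the same step, so one bond forms and one breaks. C6-N5 drops to a single bond, and C8-N5 rises to a double bond. At the saddle point the reacting atoms C4, C6, N5 and C8 form a ring of four atoms. No hydrogen changes its place, and neither structure carries a formal charge. New in the product is an isocyanate group, in which C8 has lost its carbon neighbour and stands doubly bonded to both N5 and oxygen. C6 now bears four single bonds: to the two amino groups, to C4 and to N5. Gas phase, electronic energies, barriers from the minimum at the reactant end of the path; the geometries come from B3LYP-D3(BJ)/def2-SVP. This step's barrier reads 66.9 kcal/mol at M06-2X/def2-TZVP and 66.9 kcal/mol at ωB97M-V/def2-TZVP, a move by 0.0 kcal/mol. Eight of ten of the 135 steps of its class computed alike show a move between -1.7 kcal/mol and +2.5 kcal/mol, with a median of +0.7 kcal/mol: this step lies inside that span. What to allow for on a next step of this class computed alike: 2.4 kcal/mol around the barrier at M06-2X/def2-TZVP with the class's median added, as in eight of ten or more of these steps. For this step too the sum came within the allowance: 67.6 kcal/mol, 0.7 kcal/mol from its barrier at ωB97M-V/def2-TZVP; with nothing added the two barriers lie 0.0 kcal/mol apart; this step is one of the 135 steps counted.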